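Notes to self on the furan plus crotononitrile cycloaddition, exo path. Start with what is drawn. The diene partner is `Br[c:4]1[cH:2][cH:1]o[cH:5]1`, a five-membered ring with oxygen between C1 and C5. Bromine is attached to C4, next to C5, while C1, C2 and C5 carry only hydrogen. The alkene partner is `C/[CH:9]=[CH:8]/C#N`, with a methyl group on C9 and a cyano group on C8. C1-C9 forms and C5-C8 forms, giving the oxygen-bridged bicycle `C[C@H:9]1[C@H:8](C#N)[C@@H:5]2O[C@H:1]1[CH:2]=[C:4]2Br`. In the drawing C1-C2 drops to a single bond, C4-C5 drops to a single bond, C9-C8 drops to a single bond, and C2-C4 rises to a double bond. The reacting atoms make a ring of six atoms at the saddle point.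

The forecaster reasoned that the cyano group should pull electron density from the alkene and ease the approach. It reasoned that the methyl group would push density back and cancel part of that help. The forecaster thought that bromine would weaken the diene as a donor and add some cost near C5. For the reaction energy, the forecaster argued that turning two pi bonds into two sigma bonds should pay, but that the furan ring's lost stabilisation would take back a large part of the gain.

Convention before any energy: barriers are counted from the separated molecules; unless something else is named they are given in electronic energy, in the gas phase, at ωB97M-V/def2-TZVP//B3LYP-D3(BJ)/def2-SVP. For the height of the saddle point, the blind forecast of 22.0 kcal/mol for the barrier in electronic energy above the separated molecules at ωB97M-V/def2-TZVP//B3LYP-D3(BJ)/def2-SVP in the gas phase was 1.0 kcal/mol too high, which counts as a hit. Reaction energy next. The blind forecast of -11.0 kcal/mol for the reaction energy in electronic energy between the separate, relaxed molecules of the two sides at ωB97M-V/def2-TZVP//B3LYP-D3(BJ)/def2-SVP in the gas phase was 3.0 kcal/mol too high.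

Now the same geometries at other levels: keeping the structures of the saddle point and of the minima on both sides as B3LYP-D3(BJ)/def2-SVP gave them, the barrier in electronic energy above the separated molecules in the gas phase is 18.0 kcal/mol at B3LYP-D3(BJ)/def2-SVP, 21.5 kcal/mol at B3LYP-D3(BJ)/def2-TZVP, 23.1 kcal/mol at ωB97X-D/def2-TZVP and 21.0 kcal/mol at ωB97M-V/def2-TZVP. Against the geometry's own level, in electronic energy in the gas phase, the change from B3LYP-D3(BJ)/def2-SVP to B3LYP-D3(BJ)/def2-TZVP//B3LYP-D3(BJ)/def2-SVP raises the barrier, counted from the separated molecules, by 3.5 kcal/mol. For the range-separated functional, in electronic energy in the gas phase, the change from B3LYP-D3(BJ)/def2-SVP to ωB97X-D/def2-TZVP//B3LYP-D3(BJ)/def2-SVP raises the barrier, counted from the separated molecules, by 5.1 kcal/mol.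

Solvent models go last. For the polar medium, going from the gas phase to the SMD (solvation model based on density) continuum model of acetonitrile at B3LYP-D3(BJ)/def2-SVP, in electronic energy, moves the barrier, counted from the separated molecules, by 0.5 kcal/mol, which counts as about the same. For the other medium, going from the gas phase to the SMD (solvation model based on density) continuum model of toluene at B3LYP-D3(BJ)/def2-SVP, in electronic energy, moves the barrier, counted from the separated molecules, by 0.3 kcal/mol, which counts as about the same.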